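What could the forecaster see? The drawn reaction, `CCOC(=O)[C:6]1=[CH:5][C@H:2](C)[N:4]=[N:7][CH2:3]1>>CCOC(=O)[C:6](/[CH:5]=[CH:2]\C)=[CH2:3].[N:4]#[N:7]`, and the list of bonds that change. It also had the level of theory and the medium in view. What stayed hidden from it? Every number of the calculation.

The step drawn here, read from left to right, is a retro-Diels-Alder loss of dinitrogen from a 3,6-dihydropyridazine to a diene.

Read the drawing with me. Follow the ring around and you meet C6, C5, C2, N4, N7 and C3, six atoms in all. C6 carries the ester group, C2 carries the methyl group, and C3 is a methylene end. C6 and C5 share the ring's carbon-carbon double bond, and N4 and N7 share a nitrogen-nitrogen double bond. Two bonds break: C2-N4 and C3-N7. In the open diene, C2-C5 and C6-C3 are double bonds and C5-C6 is a single bond, while N7-N4 has become the triple bond of dinitrogen.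

What can you reason out from that alone? Listen to the forecaster. The forecaster reasoned that the tightening nitrogen-nitrogen bond and the conjugation of the diene would supply a very large driving force. It concluded that the transition state should be early. The forecaster expected the two carbon-nitrogen bonds to stretch unequally. It reasoned that loosening C2-N4 would build an allyl-like fragment stabilised by the methyl group, and it judged that this bond should run ahead. The forecaster thought that C3-N7 would lag at its plain methylene end, with help from the ester group on C6 only once cleavage was underway. For the barrier, the forecaster argued that the dinitrogen and the conjugation would make the extrusion easy and that both substituents would lower the barrier further. It thought that the still cyclic transition state would hold back the gain from entropy.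

Now you can turn to the calculation. What does the path look like? The path has a single stage. The reaction coordinate carries a single imaginary frequency of 501i cm-1. Of the stretching of the two breaking bonds in the imaginary mode, C2-N4 makes up 52%.

Take the lengths one bond at a time, and start with C2-N4. The optimised structures take this bond from a C2-N4 distance of 1.51 Å at the reactant end of the path to a C2-N4 distance of 1.94 Å at the transition state. The forecast of 2.25 Å for C2-N4 is 0.31 Å longer than the calculated value.

Next, look at the methylene end. Here the computed path runs from a C3-N7 distance of 1.50 Å at the reactant end of the path to a C3-N7 distance of 1.77 Å at the transition state. The forecast of 2.05 Å for C3-N7 is 0.28 Å longer than the calculated value.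

Lengths are one yardstick, and you need a second one. The bond orders are of Wiberg's kind, in the IAO basis and the charges are IAO charges, at B3LYP-D3(BJ)/def2-SVP.

What has happened around the ring? The nitrogen pair shows a bond order of 2.37 for N7-N4 at the transition state. Along the carbon chain, the calculation has a bond order of 1.30 for C2-C5, a bond order of 1.22 for C6-C3 and a bond order of 1.50 for C5-C6.

And how far have the two breaking bonds come? They show a bond order of 0.50 for C2-N4 and a bond order of 0.62 for C3-N7. C2-N4 stands at 47% of its change in bond order, and C3-N7 stands at 35% of its change in bond order. On average the two breaking bonds stand at 41% of their change in bond order. The blind forecast that the transition state would be early does not hold: the saddle point is central.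

That leaves the energy, and you should know the convention before you see a figure. Barriers are counted from the minimum at the reactant end of the path; unless something else is named they are given in free energy (harmonic, 1 atm), in the gas phase, at ωB97M-V/def2-TZVP//B3LYP-D3(BJ)/def2-SVP.

How much does the whole step release? For the two ends, the calculation arrives at a reaction energy in free energy (harmonic, 1 atm) between the minima at the two ends of the path at ωB97M-V/def2-TZVP//B3LYP-D3(BJ)/def2-SVP in the gas phase that comes to -43.6 kcal/mol.

And how high is the climb? The step has to pass a barrier in free energy (harmonic, 1 atm) above the minimum at the reactant end of the path at ωB97M-V/def2-TZVP//B3LYP-D3(BJ)/def2-SVP in the gas phase that comes to 13.6 kcal/mol. The blind forecast of 28.0 kcal/mol for the barrier in free energy (harmonic, 1 atm) above the minimum at the reactant end of the path at ωB97M-V/def2-TZVP//B3LYP-D3(BJ)/def2-SVP in the gas phase lies 14.4 kcal/mol over the calculated value.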